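What is the barrier of the step `F/[C:2]([CH:9]=[CH2:1])=[CH:3]\COC/[CH:4]=[CH:7]/Cl>>F[C:2]1=[CH:9][CH2:1][C@H:7](Cl)[C@H:4]2COC[C@@H:3]12`, and how does its number depend on the way it is counted?

Fluorine sits on C2, next to the reacting carbon C3, and chlorine sits directly on the reacting carbon C7. C1 is the methylene end of a double bond to C9. C3 and C4 are linked through a chain of methylene, oxygen and methylene. Two bonds form, C1-C7 and C3-C4. C9-C2 rises to a double bond, and C1-C9, C2-C3 and C7-C4 each drop to a single bond. The product as drawn holds a six-membered carbon ring fused to a five-membered ring that contains one oxygen. The step drawn here, read from left to right, is an intramolecular Diels-Alder reaction. At the saddle point of this path the ring fusion is cis.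

The forecaster reasoned that the fluorine on the inner diene carbon would weakly deactivate the diene. It expected the lone chlorine to lower the alkene's frontier orbitals only slightly. The forecaster judged the pairing to be that of an unactivated diene with an unactivated alkene. The forecaster reasoned that the tether would spare the entropic penalty and that closing the five-membered ring would cost little. The forecaster concluded that the barrier should lie somewhat above that of an activated intermolecular case. The forecaster expected the exchange of two pi bonds for two sigma bonds to be strongly exothermic. It expected the cis-fused skeleton to reduce that release a little.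

Now the barrier itself. Here the level is ωB97M-V/def2-TZVP//B3LYP-D3(BJ)/def2-SVP in the gas phase, energies are told in electronic energy and a barrier is measured from the reactant at its lowest located minimum, save where something else is named. The calculation gives a barrier of 29.1 kcal/mol at ωB97M-V/def2-TZVP//B3LYP-D3(BJ)/def2-SVP in the gas phase, in electronic energy, above the reactant at its lowest located minimum. The blind forecast of 25.0 kcal/mol for the barrier in electronic energy above the reactant at its lowest located minimum at ωB97M-V/def2-TZVP//B3LYP-D3(BJ)/def2-SVP in the gas phase came out 4.1 kcal/mol too low.

With a second starting point, the saddle point carries a barrier of 26.3 kcal/mol at ωB97M-V/def2-TZVP//B3LYP-D3(BJ)/def2-SVP in the gas phase, in electronic energy, above the minimum at the reactant end of the path.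

The level of theory comes next. Keeping the structures of the saddle point and of the minima on both sides as B3LYP-D3(BJ)/def2-SVP gave them, the barrier in electronic energy above the reactant at its lowest located minimum in the gas phase is 24.3 kcal/mol at B3LYP-D3(BJ)/def2-SVP, 23.5 kcal/mol at B3LYP-D3(BJ)/6-31G(d), 26.6 kcal/mol at B3LYP-D3(BJ)/def2-TZVP, 28.3 kcal/mol at ωB97X-D/def2-SVP and 29.1 kcal/mol at ωB97M-V/def2-TZVP. Taking the levels in turn, going from B3LYP-D3(BJ)/def2-SVP to B3LYP-D3(BJ)/6-31G(d)//B3LYP-D3(BJ)/def2-SVP, in electronic energy in the gas phase, moves the barrier, counted from the reactant at its lowest located minimum, by 0.8 kcal/mol: the two values count as about the same. Next, going from B3LYP-D3(BJ)/def2-SVP to B3LYP-D3(BJ)/def2-TZVP//B3LYP-D3(BJ)/def2-SVP, in electronic energy in the gas phase, raises the barrier, counted from the reactant at its lowest located minimum, by 2.3 kcal/mol. The third comparison is this one: going from B3LYP-D3(BJ)/def2-SVP to ωB97X-D/def2-SVP//B3LYP-D3(BJ)/def2-SVP, in electronic energy in the gas phase, raises the barrier, counted from the reactant at its lowest located minimum, by 4.0 kcal/mol.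

The two solvents come last. Going from the gas phase to a conductor-like polarizable continuum model of acetonitrile at B3LYP-D3(BJ)/def2-SVP, in electronic energy, moves the barrier, counted from the reactant at its lowest located minimum, by 0.5 kcal/mol: the two values count as about the same, and going from the gas phase to the SMD (solvation model based on density) continuum model of acetonitrile at B3LYP-D3(BJ)/def2-SVP, in electronic energy, moves the barrier, counted from the reactant at its lowest located minimum, by 0.7 kcal/mol: the two values count as about the same. Turning to the other solvent, going from the gas phase to a conductor-like polarizable continuum model of toluene at B3LYP-D3(BJ)/def2-SVP, in electronic energy, moves the barrier, counted from the reactant at its lowest located minimum, by 0.3 kcal/mol: the two values count as about the same, and going from the gas phase to the SMD (solvation model based on density) continuum model of toluene at B3LYP-D3(BJ)/def2-SVP, in electronic energy, moves the barrier, counted from the reactant at its lowest located minimum, by 0.2 kcal/mol: the two values count as about the same.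

That leaves where the step leads. The step has a reaction energy of -43.6 kcal/mol at ωB97M-V/def2-TZVP//B3LYP-D3(BJ)/def2-SVP in the gas phase, in electronic energy, between the reactant and the product, each at its lowest located minimum. On the energy of the whole step, the blind forecast of -36.0 kcal/mol for the reaction energy in electronic energy between the reactant and the product, each at its lowest located minimum at ωB97M-V/def2-TZVP//B3LYP-D3(BJ)/def2-SVP in the gas phase came out 7.6 kcal/mol too high. The path has a reaction energy of -45.8 kcal/mol at ωB97M-V/def2-TZVP//B3LYP-D3(BJ)/def2-SVP in the gas phase, in electronic energy, between the minima at the two ends of the path. The level of the geometries gives a reaction energy of -42.1 kcal/mol at B3LYP-D3(BJ)/def2-SVP in the gas phase, in electronic energy, between the minima at the two ends of the path.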